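What could the forecaster see, and what was hidden? It had the drawn structures, the list of bonds that change, and the questions to be answered; every number of the calculation was withheld. The reactant `C[c:7]1[c:3](O)[n:2][nH][c:1]1O` is a five-membered ring with two adjacent nitrogen atoms, a hydroxyl group on C1, another on C3, and a methyl group on C7. The product `CC1=C(O)N2NC12O` keeps every atom and adds one bond across the ring. With labels the step is `C[c:7]1[c:3](O)[n:2][nH][c:1]1O>>C[C:7]1=[C:3](O)[N:2]2N[C:1]21O`. C1-N2 forms, and with the nitrogen that carries hydrogen these two atoms make a three-membered ring, fused to a four-membered ring of C1, N2, C3 and C7.

What did the forecaster make of this? The forecaster reasoned that the ring would have to give up its delocalized electrons. It reasoned that two small fused rings would add to the price, and it thought that no new conjugation would pay any of it back. The hydroxyl and methyl groups were expected to steady the flat reactant, and the forecaster judged that they would do nothing useful in the product. The forecaster concluded that the step should cost a great deal of energy and that the barrier should stand above that cost. From the same cost the forecaster inferred that the transition state should look like the bicyclic product. The forming bond was therefore expected to lie closer to its final length than to the midpoint of its travel.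

What has to be known before these guesses can be tested? To begin with, the kind of path: the path has a single stage, and the saddle point carries a single imaginary frequency of 528i cm-1. Then the geometry of the new bond. The calculation gives C1-N2 measuring 1.84 Å at the transition state, against C1-N2 measuring 1.48 Å at the product end of the path.

How far along is the bond in electronic terms? A convention is needed here: by bond order is meant the Wiberg bond order in the IAO basis, by charge the IAO charge, at B3LYP-D3(BJ)/def2-SVP. The calculation then gives a C1-N2 bond order of 0.45 at the transition state, and C1-N2 has made 44% of its change in bond order. Around the ring it gives a C1-C7 bond order of 0.98, a C3-C7 bond order of 1.53 and a C3-N2 bond order of 1.08. Where does the charge sit on the two atoms that join? On the carbon the calculation gives 0.27 e on C1 at the reactant end of the path and 0.47 e on C1 at the transition state. On the nitrogen it gives -0.33 e on N2 at the reactant end of the path and -0.43 e on N2 at the transition state.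

How high is the climb? For the energies, what follows is electronic energy at ωB97M-V/def2-TZVP on geometries from B3LYP-D3(BJ)/def2-SVP in the gas phase wherever nothing else is named, with each barrier counted from the minimum at the reactant end of the path. The calculation gives a barrier of 82.6 kcal/mol in electronic energy above the minimum at the reactant end of the path at ωB97M-V/def2-TZVP//B3LYP-D3(BJ)/def2-SVP in the gas phase. For the whole step it gives a reaction energy of 72.0 kcal/mol in electronic energy between the minima at the two ends of the path at ωB97M-V/def2-TZVP//B3LYP-D3(BJ)/def2-SVP in the gas phase.

Now the guesses, one at a time. On the length of the new bond: the blind forecast of 1.80 Å for C1-N2 at the transition state came out 0.04 Å too short, which counts as a hit. On the place of the saddle point along the path: the blind forecast that the transition state would be late does not hold: this is a central transition state. On the height: the blind forecast of 68.0 kcal/mol for the barrier in electronic energy above the minimum at the reactant end of the path at ωB97M-V/def2-TZVP//B3LYP-D3(BJ)/def2-SVP in the gas phase came out 14.6 kcal/mol too low.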